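`CC(=O)[N-:3]/[N+:7](C)=[N:2]/C(F)(F)F.C[CH:5]=[CH2:9]`

Start with the ring of reacting atoms: at the saddle point of this step, which is exo, N3, N7, N2, C5 and C9 form a ring of five atoms. The reaction that brings these atoms into one ring is `CC(=O)[N-:3]/[N+:7](C)=[N:2]/C(F)(F)F.C[CH:5]=[CH2:9]>>CC(=O)[N:3]1[N:7](C)[N:2](C(F)(F)F)[C@@H:5](C)[CH2:9]1`. As drawn, from left to right, this step is a 1,3-dipolar cycloaddition of an azimine to an alkene.

What are the two molecules? One, `CC(=O)[N-:3]/[N+:7](C)=[N:2]/C(F)(F)F`, is a chain of three nitrogens. N7 stands in the middle and carries a methyl group and the formal positive charge. N3, at one end, carries an acetyl group and the formal negative charge. N2, at the other end, is joined to N7 by a double bond and carries a trifluoromethyl group. The other molecule, `[CH2:9]=[CH:5]C`, is propene: C5 bears the methyl group and one hydrogen, C9 is the methylene end, and the two are joined by a double bond.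

Which bonds change? N2-C5 forms, and N3-C9 forms. C5-C9 drops to a single bond. N2-N7 drops to a single bond as well.

And what is new in the product, `CC(=O)[N:3]1[CH2:9][C@H:5](C)[N:2](C(F)(F)F)[N:7]1C`? It is a ring of three nitrogens and two carbons with the formal charges gone, and C5 is now a stereocentre.

Measured from the separated molecules, the two barriers share one level, B3LYP-D3(BJ)/def2-SVP, which also gave geometries and harmonic frequencies; each gas counts as ideal, 1 atm, 298.15 K; in this class two molecules meet at the saddle point. From electronic to Gibbs free energy a barrier adds three changes: zero-point energy, thermal enthalpy, and entropy times minus the temperature. This step's barrier goes from 2.9 kcal/mol in electronic energy to 18.2 kcal/mol in free energy: by +15.3 kcal/mol. Two molecules become one unit at the saddle point, so free motion turns into vibration: the entropy term alone comes to +14.4 kcal/mol. Among 198 steps of this class the correction runs from +14.1 kcal/mol to +16.4 kcal/mol in four cases of five, with +15.4 kcal/mol as its median; the step told here lies inside that range. To estimate a further step of this class, add 15.4 kcal/mol to its electronic barrier and expect to be within 1.3 kcal/mol, as for at least four in five counted steps. Tried on this step: 2.9 kcal/mol and 15.4 kcal/mol add up to 18.3 kcal/mol; the calculation gives 18.2 kcal/mol: 0.1 kcal/mol off, inside the margin. With the geometries unchanged, a better level, ωB97M-V/def2-TZVP, gives this step an electronic barrier of 10.3 kcal/mol.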